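On seeing `C[CH-:1]/[NH+:8]=[C:6](/C)[CH2:4][CH2:2]O`, the forecaster thought of an alkyl transfer inside a charge-separated molecule. It reasoned that the carbanion carbon C1 would attack C2, and that C2 would leave C4 in exchange. The forecaster pictured the electrons left on C4 feeding into the iminium unit, so that nitrogen would be neutralised in an enamine.

The drawn structures can be set side by side. In the reactant, C1 carries the formal negative charge and N8 the formal positive one. C6 bears a methyl group and the chain of C4 and C2, and C2 bears the hydroxyl group. In the product `[CH2:4]=[C:6](C)[NH:8][CH:1](C)[CH2:2]O` there are no formal charges. Between the two pictures C2-C4 breaks and C1-C2 forms. The reacting atoms C1, N8, C6, C4 and C2 form a ring of five atoms at the transition state.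

On the barrier, the forecaster reasoned from two opposed considerations. It expected the product to lie below the reactant in energy, since a bare carbanion in the gas phase would give way to a neutral closed-shell molecule. The forecaster argued that a carbon handed between two carbons within a five-membered ring could not adopt the linear arrangement of a clean displacement. It thought that the carbon-carbon bond to be broken would be a strong one, and that only the conjugated iminium would stabilise the leaving fragment. The hydroxyl group and the methyl group on C1 were expected to matter little. The forecaster concluded that the barrier should be appreciable but surmountable.

On the geometry, the forecaster expected the forming bond to be the longer of the two at the saddle point, since it thought that the energy released would place the saddle point before the new bond is developed. With both bonds expected to be partial to a like extent, the transition state was guessed to be central.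

The geometry comes next. The saddle point shows C2-C4 at 2.30 Å and C1-C2 at 2.48 Å at the transition state. A word on definitions is needed for what comes next: the bond orders are of Wiberg's kind, in the IAO basis and the charges are IAO charges, at B3LYP-D3(BJ)/def2-SVP on the data set's geometries. The calculation gives a C2-C4 bond order of 0.40 at the transition state and a C1-C2 bond order of 0.40. On how far each has changed: C2-C4 has made 59% of its change in bond order, and C1-C2 has made 39% of its change in bond order. For the pair, on average the two forming and breaking bonds stand at 49% of their change in bond order. The two flanking bonds of the ring show a C1-N8 bond order of 1.20 and a C6-C4 bond order of 1.46. The charges give C1 with a charge of -0.18 e, C2 with a charge of -0.10 e and C4 with a charge of -0.34 e.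

For the energies a convention is required: barriers are counted from the reactant as the data set optimised it on its own; unless something else is named they are given in electronic energy, in the gas phase, at B3LYP-D3/TZVP. Bond orders and charges are ours, at B3LYP-D3(BJ)/def2-SVP on the geometries of the RGD1 data set; the energies are that set's own, at B3LYP-D3/TZVP; the set assigned the saddle point to this reaction with a trained classifier, and it reports no path followed from it at a DFT level. The data set lists this step in the opposite direction: the side told here as the reactant is the one that it lists as the product, and the barrier told here is counted from the data set's own energies of the saddle point and of that side. The calculation gives a 44.9 kcal/mol barrier in electronic energy at B3LYP-D3/TZVP in the gas phase (above the reactant as the data set optimised it on its own). Between the two sides it gives a -33.0 kcal/mol reaction energy in electronic energy at B3LYP-D3/TZVP in the gas phase (between the molecules of the two sides, each as the data set optimised it on its own). For the way back it gives a reverse barrier in electronic energy at B3LYP-D3/TZVP in the gas phase (above the product as the data set optimised it on its own) that comes to 77.9 kcal/mol.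

The verdicts can be taken item by item. On the barrier: the blind forecast of 28.0 kcal/mol for the barrier in electronic energy at B3LYP-D3/TZVP in the gas phase (above the reactant as the data set optimised it on its own) lies 16.9 kcal/mol under the calculated value. On the breaking bond: the blind forecast of 2.05 Å for C2-C4 at the transition state is 0.25 Å shorter than the calculated value. On the forming bond: the forecast of 2.25 Å for C1-C2 is 0.23 Å shorter than the calculated value. On the position of the saddle point: the blind forecast that the transition state would be central holds: the transition state is central.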